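Exam question: starting from the drawn structures of the nitrone and the imine, trace the reaction bond by bond to the ring, and state where the transition state lies and how high the barrier is.

The nitrone is `CC[N+:5](=[CH2:9])[O-:3]`. Its N5 carries an ethyl group and the positive formal charge. Next to N5 stand O3, singly bonded and carrying the negative formal charge, and C9, a methylene end joined to N5 by a double bond. The imine is `C/[N:7]=[CH:4]/CC(F)(F)F`. Its N7 carries a methyl group and is joined by a double bond to C4, and C4 bears one hydrogen and a trifluoroethyl group, with a methylene carbon between C4 and the three fluorines. The product is `CC[N:5]1[CH2:9][N:7](C)[C@@H:4](CC(F)(F)F)[O:3]1`, a ring of five atoms, O3, N5, C9, N7 and C4, with the ethyl group on N5, the methyl group on N7 and the trifluoroethyl group on C4.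

As drawn, from left to right, this step is a 1,3-dipolar cycloaddition of a nitrone to an imine.

Reading the two sides against each other, two bonds form, C9-N7 and O3-C4. C9-N5 drops to a single bond and N7-C4 drops to a single bond. The formal charges on N5 and O3 are gone from the drawn ring. The two ends of the nitrone, O3 and C9, thus bond to the two ends of the imine, O3 to C4 and C9 to N7. The transition state found by the calculation is endo: the reacting atoms form a ring of five atoms, and the methyl group on N7 points to the side of N5.

For the numbers, barriers are counted from the complex of the two partners; unless something else is named they are given in electronic energy, in the gas phase, at B3LYP-D3(BJ)/def2-SVP. The bond orders are of Wiberg's kind, in the IAO basis.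

Where does the transition state lie? The transition state comes at 48% of the stretch of the path in which the bonds change. How far have the bond changes come at the transition state? Judged by how far the bond changes have come at the transition state, 39% on average (under 40% early, over 60% late), the transition state is early; the per cent of the stretch says where it lies on the way, which is another measure. The path has a single stage.

The two bonds to look at are C9-N7 and O3-C4: at 49% of the stretch of the path in which the bonds change the electronic energy at B3LYP-D3(BJ)/def2-SVP in the gas phase is 13.5 kcal/mol above the complex of the two partners, with C9-N7 at 1.94 Å (bond order 0.47), O3-C4 at 2.11 Å (0.34). How high is the barrier on this path? The calculation gives a barrier in electronic energy above the complex of the two partners at B3LYP-D3(BJ)/def2-SVP in the gas phase that comes to 13.5 kcal/mol, and beside it stands a barrier in electronic energy above the complex of the two partners at ωB97M-V/def2-TZVP//B3LYP-D3(BJ)/def2-SVP in the gas phase that comes to 15.5 kcal/mol.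

Then, for C9-N7 and O3-C4 once more, at 97% of the stretch of the path in which the bonds change the electronic energy at B3LYP-D3(BJ)/def2-SVP in the gas phase is 8.3 kcal/mol below the complex of the two partners, with C9-N7 at 1.47 Å (bond order 0.97), O3-C4 at 1.58 Å (0.82).

The point at 97% of that stretch is not the path's end: its energy stands 6.6 kcal/mol above the minimum at the product end of the path. The step as a whole comes out with a -14.9 kcal/mol reaction energy in electronic energy between the minima at the two ends of the path at B3LYP-D3(BJ)/def2-SVP in the gas phase.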